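What the forecaster could see: the two structures, the bonds that change, the level and the medium. What it could not see: any number from the calculation. The step as drawn is `CC(=O)[CH:3]=[N+:8]=[N-:6].C[C:9]#[C:4]C(F)F>>CC(=O)[C@@H:3]1[N:8]=[N:6][C:9](C)=[C:4]1C(F)F`. The step drawn here, read from left to right, is a 1,3-dipolar cycloaddition of a diazo compound to an alkyne. Partner A is `CC(=O)[CH:3]=[N+:8]=[N-:6]`, which bears C3, N6 and N8, and partner B is `C[C:9]#[C:4]C(F)F`, which bears C4 and C9.

Reading the drawing, C3 carries the acetyl group and one hydrogen, and its neighbour N8 is bonded to the terminal N6. On the alkyne, C9 bears a methyl group and C4 bears a difluoromethyl group. C3-C4 and N6-C9 are the two new bonds, and they close a five-membered ring made of C3, N8, N6, C9 and C4. In the drawn product C3-N8 is a single bond, N8-N6 is a double bond and C4-C9 is a double bond. C3 keeps its hydrogen and its acetyl group and becomes the one saturated ring atom.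

The forecaster reasoned from the ends of the two partners. It reasoned that C3 should be the nucleophilic terminus of the dipole. The forecaster judged C4 the more electrophilic alkyne carbon because of its electron-withdrawing difluoromethyl group, a premise that is probably mistaken, since such a group usually makes the far carbon, here C9, the more electrophilic one. From that it expected C3-C4 to be the more advanced bond at the transition state, with N6-C9 lagging. The forecaster reasoned that N6-C9 would be the longer contact because nitrogen should carry much of the dipole's negative charge and, on the same doubtful premise about the alkyne, the methyl end should be less electrophilic. For the barrier, the forecaster reasoned that the acetyl group would deactivate the dipole toward an electron-poor alkyne end. It thought the s-trans arrangement should cost some stabilizing conjugation at the transition state. The end of the alkyne that it took to be electron-poor was expected to help. It concluded with an estimate counted from the complex of the two partners. It pictured appreciable bond formation at the saddle point, and it concluded that the transition state would be central.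

Now the optimised structure. At the transition state the reacting atoms form a ring of five atoms, and the acetyl group is s-trans, with its oxygen on the side of its bond to C3 away from the double bond C3-N8. How far apart are the reacting ends at this point? Start with the carbon-carbon contact, where the saddle point has C3-C4 measuring 2.22 Å at the transition state. The forecast of 2.25 Å for C3-C4 is 0.03 Å longer than the calculated value and counts as a hit. Next comes the nitrogen-carbon contact, with N6-C9 measuring 2.26 Å. The forecast of 2.45 Å for N6-C9 is 0.19 Å longer than the calculated value. The path ends with C3-C4 measuring 1.49 Å at the product end of the path and N6-C9 measuring 1.44 Å. The path has a single stage.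

And how far have the bonds come at the saddle point? Bond orders are Wiberg bond orders in the IAO basis and charges are IAO charges, at B3LYP-D3(BJ)/def2-SVP. The bond order of C3-C4 at the transition state, 0.30, and that of N6-C9, 0.28, are about the same. The other three bonds of the ring carry a bond order of 1.26 for C3-N8 at the transition state, a bond order of 2.45 for C4-C9 and a bond order of 2.29 for N8-N6. Counted as a share of the whole change along the path, C3-C4 has made 29% of its change in bond order, and N6-C9 has made 26% of its change in bond order. The two forming bonds have made 28% of their change in bond order on average. The pair comes with a synchronicity of 0.93 at the transition state. As for the position of the saddle point along the path, the blind forecast that the transition state would be central does not hold: this is an early transition state.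

Which way does charge go between the partners? Across the pair, partner A has given up 0.07 e of charge at the transition state, and partner B has taken up 0.07 e of charge at the transition state. For the frontier orbitals of the separate partners, the gap from the HOMO of partner B to the LUMO of partner A at B3LYP-D3(BJ)/def2-SVP, 5.6 eV, is smaller than the gap from the HOMO of partner A to the LUMO of partner B at B3LYP-D3(BJ)/def2-SVP, 7.1 eV.

That leaves the energies, and the height of the climb is the last question. Unless the sentence names something else, read every energy as electronic energy at ωB97M-V/def2-TZVP on geometries from B3LYP-D3(BJ)/def2-SVP in the gas phase and every barrier as measured from the complex of the two partners. Between the two ends of the path the calculation has a reaction energy that comes to -46.5 kcal/mol between the minima at the two ends of the path, in electronic energy at ωB97M-V/def2-TZVP//B3LYP-D3(BJ)/def2-SVP in the gas phase. Level after level on the same structures (the saddle point and the minima on both sides, from B3LYP-D3(BJ)/def2-SVP), the barrier in electronic energy above the complex of the two partners in the gas phase reads 20.9 kcal/mol at B3LYP-D3(BJ)/def2-SVP, 22.0 kcal/mol at B3LYP-D3(BJ)/def2-TZVP, 21.7 kcal/mol at M06-2X/6-31G(d), 24.0 kcal/mol at M06-2X/def2-TZVP and 22.3 kcal/mol at ωB97M-V/def2-TZVP. The blind forecast of 21.0 kcal/mol for the barrier in electronic energy above the complex of the two partners at ωB97M-V/def2-TZVP//B3LYP-D3(BJ)/def2-SVP in the gas phase lies 1.3 kcal/mol under the calculated value and counts as a hit.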